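Which groups stand on the atoms that react? Read off the drawing, `C[N-:6][N+:4]#[C:7]C(F)(F)F.c1coc([CH:2]=[O:9])n1>>C[N:6]1[N:4]=[C:7](C(F)(F)F)[O:9][C@@H:2]1c1ncco1` has a methyl group on N6 and a trifluoromethyl group on C7. On the other side, C2 carries a hydrogen and an oxazole ring, attached through the ring carbon that lies between the ring oxygen and the ring nitrogen.

The step drawn here, read from left to right, is a 1,3-dipolar cycloaddition of a nitrile imine to a carbonyl group.

What is each molecule? The nitrile imine `C[N-:6][N+:4]#[C:7]C(F)(F)F` is a chain that runs from C7 through N4 to N6. C7-N4 is drawn as a triple bond. N4 carries a formal positive charge, and N6, joined to N4 by a single bond, carries a formal negative charge. The partner `[O:9]=[CH:2]c1ncco1` is an aldehyde: C2 is joined to O9 by a double bond, and its ring is a five-membered one with one oxygen and one nitrogen. No bond of that oxazole ring stands among those that change.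

Which bonds change? Two bonds form, and both link the two molecules: C7-O9 is a new bond, and N6-C2 is a new bond. The two ends of the chain are thus joined to the two atoms of the carbonyl group. O9-C2 drops to a single bond. C7-N4, drawn triple in the nitrile imine, is drawn double in the product.

What is new in `C[N:6]1[N:4]=[C:7](C(F)(F)F)[O:9][C@@H:2]1c1ncco1`? It holds a new ring through N6, N4, C7, O9 and C2, and the formal charges of N4 and N6 are absent. In this ring C7 bears the trifluoromethyl group and N6 the methyl group. C2 bears the hydrogen and the oxazole ring, and it is a stereocentre, drawn in one configuration.

Counted from the separated molecules; in this class two molecules meet at the saddle point; all at B3LYP-D3(BJ)/def2-SVP, geometries and harmonic frequencies too, as ideal gases at 298.15 K and 1 atm each. Added here are the changes in zero-point energy and thermal enthalpy and the entropy term, which is minus the temperature times the change in entropy. The barrier goes from 2.0 kcal/mol in electronic energy to 16.5 kcal/mol in free energy: by +14.5 kcal/mol. The entropy term alone comes to +14.0 kcal/mol: at the saddle point two molecules move as one unit, and free motion has turned into vibration. In the 39 reactions counted for this class the median correction is +13.7 kcal/mol, four in five from +12.8 kcal/mol to +14.8 kcal/mol; here it lies inside that range. For a further reaction of the class: its electronic barrier plus 13.7 kcal/mol, margin 1.1 kcal/mol: enough in at least four of five counted reactions. This reaction's own sum, 15.7 kcal/mol, misses the computed 16.5 kcal/mol by 0.8 kcal/mol: inside the margin.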